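How high is the barrier for the hydride on this rhodium centre to reach the alkene? The step in question is this one: `[RhH:1]<-1(<-[P:6](C(C)(C)C)(C(C)(C)C)C(C)(C)C)(<-[CH:4]([C@@](O)(C)C/C=C/C(O)(C)C)=[CH2:5]1)(<-[C-]#[O+])<-[C-:3]#[O+]>>[Rh:1](<-[C-]#[O+])(<-[P:6](C(C)(C)C)(C(C)(C)C)C(C)(C)C)([C@H:4]([C@@](C/C=C/C(C)(O)C)(O)C)[CH3:5])<-[C-:3]#[O+]`. In kind, the step is an insertion of an alkene into a rhodium-hydrogen bond that gives the branched alkyl. By the drawing, C5-H1 forms, and Rh1-H1 and Rh1-C5 break. The neural network potential OrbMol v2 yielded energies and structures. The ligands of Rh1 at the start include tri-tert-butylphosphine and two carbon monoxide ligands. H1 and the side-on alkene of C4 and C5 complete the set on the metal. C4 carries a carbon bearing a hydroxyl group and a methyl group, and the chain from that carbon runs on to a further alkene. The alkene starts turned across the bond from Rh1 to H1 and must line up on the way. One arrangement of the ligands was computed.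

A forecaster saw the kind of step, the drawing and a short note on the start, and no number. It read the start as a crowded metal centre and judged that the turn of the alkene would cost energy, as the metal gave up some electron donation to the alkene and the substituted end pressed against the tert-butyl groups. The carbinol carbon on C4 would also put a large group beside the metal in the branched alkyl, which it took to lift the saddle above that of a simple terminal insertion. Against this it set an easy hydride migration, carbonyls that kept the metal electrophilic and a start already strained, and it settled on a moderate barrier. For the end it pictured a roughly square-planar alkyl with less crowding and a new carbon-hydrogen bond, offset by the lost hydride and alkene contacts and a hindered secondary alkyl, and it forecast a mildly downhill step. It placed the saddle early, a tight arrangement in which Rh1-H1 had stretched only a little and H1 swung toward C5 while still far from it.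

OrbMol v2 approximates ωB97M-V/def2-TZVPD, and a small network taught at this level on like steps corrected the electronic energies. Electronic energies include no zero-point energy, while a hydrogen moves in this step. Barriers start from the starting form, in gas-phase electronic energy. The computation gives a saddle point 12.1 kcal/mol above the start. The barrier rests on a single initial conformer. On the barrier the forecaster named 13.0 kcal/mol, which is 0.9 kcal/mol too high. The step ends 2.6 kcal/mol below its start. The end form faces an activation barrier of 14.7 kcal/mol for the way back. The forecast of -6.0 kcal/mol for end minus start turned out 3.4 kcal/mol too low. C5-H1 passes from 1.63 Å in the transition structure to 1.09 Å at the end. For C5-H1 at the transition state the forecast was 1.72 Å, 0.09 Å too long. Rh1-H1 is 1.56 Å at the start and 1.59 Å at the transition state. The guess for Rh1-H1 in the transition structure, 1.65 Å, lay 0.06 Å too long. At the transition state Rh1-C5 is 2.24 Å, and Rh1-C4 reads 2.18 Å at the saddle. Rh1-P6 passes from 2.41 Å at the start to 2.48 Å in the transition state. At the start Rh1-C3 is 1.95 Å, at the transition state 1.91 Å, at the end 1.88 Å. C4-C5 passes from 1.40 Å at the start to 1.42 Å in the transition structure and to 1.53 Å at the end.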